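`C[C@H:1](Cl)[C:6](=O)[N:9]=[N+:7]=[N-:2]>>C[C@H:1](Cl)[N:9]=[C:6]=O.[N:7]#[N:2]`

`CC(C)(C)[C@@H:1](C)[C:6](=O)[N:9]=[N+:7]=[N-:2]>>CC(C)(C)[C@@H:1](C)[N:9]=[C:6]=O.[N:7]#[N:2]`

The pair shown is made of two reactions of a single class: from left to right as drawn, a Curtius rearrangement each time.

The chloro member and the tert-butyl member share one reacting unit: a carbonyl carbon C6 bonded to C1 and to an azide chain of N9, N7 and N2. Each left-hand side is a single molecule, an acyl azide, with a formal plus on N7 and a formal minus on N2. Each right-hand side is two molecules: an isocyanate, with N9 on C1 and C6 between N9 and the oxygen, and dinitrogen, built from N7 and N2 and free of formal charges. Bond ledger, once for both: C1-N9 forms. C1-C6 breaks, and N9-N7 breaks. C6-N9, drawn single on the left, is double on the right; N7-N2, drawn double on the left, is triple on the right. The one group that is changed is the substituent on C1: a chlorine atom in the chloro member, a tert-butyl group in the tert-butyl member. On the left-hand side it sits directly on C1, an atom whose bonds change, one bond from C6. On the right-hand side it still sits directly on C1, now one bond from N9.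

For both members the reaction energy is taken between the separate, relaxed molecules of the two sides, right-hand side less left-hand side; the four numbers rest on the structures optimised at B3LYP-D3(BJ)/def2-SVP; a difference of 1.0 kcal/mol or less is too close to call; above that, the lower reaction energy is the more negative or less positive one; the reaction energies compared are electronic ones, for the gas phase. At B3LYP-D3(BJ)/def2-SVP the chloro member shows a reaction energy of -46.8 kcal/mol, the tert-butyl member one of -45.7 kcal/mol; the difference comes to 1.1 kcal/mol, and the lower value belongs to the chloro member. The reaction energies at B3LYP-D3(BJ)/def2-TZVP are -51.6 kcal/mol (the chloro member) and -50.8 kcal/mol (the tert-butyl member); neither is named as the lower, since 0.8 kcal/mol is too close to call. The difference, the tert-butyl member's reaction energy less the chloro member's, is what a formal exchange would cost or give: the tert-butyl member's reaction forwards together with the chloro member's backwards. As the level changes, the chloro member's reaction energy shifts by -4.8 kcal/mol, the tert-butyl member's by -5.1 kcal/mol; the difference between the two changes by 0.3 kcal/mol, from +1.1 kcal/mol to +0.8 kcal/mol. For 297 pairs from 203 reactions of the class, a reaction energy shifts by 4.9 kcal/mol in the median, a difference by 0.2 kcal/mol (sizes only); eight in ten differences change by 0.5 kcal/mol at most; a lower member is named at B3LYP-D3(BJ)/def2-SVP in 148 pairs; at B3LYP-D3(BJ)/def2-TZVP that member stays lower in 136, gives way in none, and the call is too close in 12; this pair is part of that count. Looking ahead to the next pair of this class, the difference at B3LYP-D3(BJ)/def2-SVP is kept as the estimate at B3LYP-D3(BJ)/def2-TZVP, with 0.5 kcal/mol either way covering eight cases out of ten; of the 148 ranked pairs the ranking survives in 136; for a single reaction energy the median shift is 4.9 kcal/mol, two times the difference's 0.2 kcal/mol or more; what is measured is the change of level, not the error of either level. For this pair the rule is off by 0.3 kcal/mol, a miss within the 0.5 kcal/mol that covers eight pairs in ten; the chloro member lies lower at B3LYP-D3(BJ)/def2-SVP, while at B3LYP-D3(BJ)/def2-TZVP no lower member can be named.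

How often such an estimate holds was counted on some computed cases of the class; for further cases it may hold less often.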